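`N#CC[C:9](CC#N)=[S+:7][O-:1].C[C:4]#[C:5]C(F)F`

The ring in which the bonds change has five atoms at the saddle point, C9, S7, O1, C4 and C5, and I read them off the step as drawn: `N#CC[C:9](CC#N)=[S+:7][O-:1].C[C:4]#[C:5]C(F)F>>C[C:4]1=[C:5](C(F)F)[C:9](CC#N)(CC#N)[S:7][O:1]1`. The step drawn here, read from left to right, is a 1,3-dipolar cycloaddition of a sulfine (a thiocarbonyl oxide) to an alkyne. I take the left side. C9 carries two cyanomethyl groups and a double bond to S7. S7 carries the formal positive charge and O1 the formal negative one. The other partner is an alkyne: C4 bears a methyl group, C5 a difluoromethyl group. Now the right side. C9 is bonded to C5, and O1 is bonded to C4. So two bonds form, C9-C5 and O1-C4. C9-S7 drops to a single bond. C5-C4 is a triple bond on the left and a double bond on the right. I commit to that reading and move on.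

The saddle point and the minima on both sides were optimised at B3LYP-D3(BJ)/def2-SVP. Every other level here is a single point on those optimised structures. So I have open questions. How high is the barrier at each level? What does each step away from the geometry's own level do to it? What becomes of the reaction energy? I need a baseline for the energies now. Barriers are counted from the complex of the two partners; unless something else is named they are given in electronic energy, in the gas phase, at B3LYP-D3(BJ)/def2-SVP.

The shifts come before the barriers, and I take the levels name by name. I start here: going from B3LYP-D3(BJ)/def2-SVP to B3LYP/6-31G(d)//B3LYP-D3(BJ)/def2-SVP, in electronic energy in the gas phase, raises the barrier, counted from the complex of the two partners, by 2.6 kcal/mol. The next name comes with two basis sets. On the first, going from B3LYP-D3(BJ)/def2-SVP to M06-2X/6-311+G(d,p)//B3LYP-D3(BJ)/def2-SVP, in electronic energy in the gas phase, raises the barrier, counted from the complex of the two partners, by 3.0 kcal/mol. On the second, going from B3LYP-D3(BJ)/def2-SVP to M06-2X/def2-TZVP//B3LYP-D3(BJ)/def2-SVP, in electronic energy in the gas phase, raises the barrier, counted from the complex of the two partners, by 7.7 kcal/mol. The last name comes with two basis sets as well. On the first, going from B3LYP-D3(BJ)/def2-SVP to ωB97X-D/def2-SVP//B3LYP-D3(BJ)/def2-SVP, in electronic energy in the gas phase, raises the barrier, counted from the complex of the two partners, by 3.8 kcal/mol. On the second, going from B3LYP-D3(BJ)/def2-SVP to ωB97X-D/def2-TZVP//B3LYP-D3(BJ)/def2-SVP, in electronic energy in the gas phase, raises the barrier, counted from the complex of the two partners, by 9.5 kcal/mol.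

With the shifts in hand, I write down the barriers themselves, in the same order of levels. On the geometries optimised at B3LYP-D3(BJ)/def2-SVP, the saddle point's and those of the minima on both sides, the barrier in electronic energy above the complex of the two partners in the gas phase comes to 20.2 kcal/mol at B3LYP-D3(BJ)/def2-SVP, 22.8 kcal/mol at B3LYP/6-31G(d), 23.2 kcal/mol at M06-2X/6-311+G(d,p), 28.0 kcal/mol at M06-2X/def2-TZVP, 24.0 kcal/mol at ωB97X-D/def2-SVP and 29.7 kcal/mol at ωB97X-D/def2-TZVP.

Now the reaction energies, level by level, in that order again. I begin with a -58.8 kcal/mol reaction energy in electronic energy between the minima at the two ends of the path at B3LYP-D3(BJ)/def2-SVP in the gas phase. Next comes a -55.1 kcal/mol reaction energy in electronic energy between the minima at the two ends of the path at B3LYP/6-31G(d)//B3LYP-D3(BJ)/def2-SVP in the gas phase. Then I have a -60.0 kcal/mol reaction energy in electronic energy between the minima at the two ends of the path at M06-2X/6-311+G(d,p)//B3LYP-D3(BJ)/def2-SVP in the gas phase. I note down a -50.6 kcal/mol reaction energy in electronic energy between the minima at the two ends of the path at M06-2X/def2-TZVP//B3LYP-D3(BJ)/def2-SVP in the gas phase. Then comes a -65.1 kcal/mol reaction energy in electronic energy between the minima at the two ends of the path at ωB97X-D/def2-SVP//B3LYP-D3(BJ)/def2-SVP in the gas phase. I finish with a -49.8 kcal/mol reaction energy in electronic energy between the minima at the two ends of the path at ωB97X-D/def2-TZVP//B3LYP-D3(BJ)/def2-SVP in the gas phase.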